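`CC(=O)N(C)c1ccccc1-[c:9]1[n:7][n:8][n:1](C)[n:5]1`

Start with what sits on the ring. The starting material is a five-membered ring of one carbon and four nitrogens. N1 carries a methyl group, and C9 carries a phenyl ring. Next to that link on the phenyl ring sits a nitrogen bearing a methyl group and an acetyl group. C9 is bonded to N5 and N7, N7 to N8, and N8 to N1, and N1 closes the ring through N5.

The step as drawn is `CC(=O)N(C)c1ccccc1-[c:9]1[n:7][n:8][n:1](C)[n:5]1>>CC(=O)N(C)c1ccccc1[C:9]#[N+:5][N-:1]C.[N:7]#[N:8]`. As drawn, from left to right, this step is a loss of dinitrogen from a 2,5-disubstituted tetrazole to a nitrile imine. Two bonds break, C9-N7 and N1-N8, and the N7 and N8 pair leaves as dinitrogen. That leaves C9, N5 and N1 as a chain on the aryl group, with the methyl group still on N1.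

What can be reasoned from the drawing alone? The forecaster reasoned that tearing the ring apart would cost a good deal of its delocalization energy, and that the barrier would have to pay for this loss. The forecaster judged N1-N8 to be the weaker bond, a single link between two nitrogens. The forecaster reasoned that C9-N7 would keep double-bond character from the ring and would be braced by the aryl group. N1-N8 should lengthen first, and C9-N7 should follow. The forecaster pictured a single transition state with no intermediate on the way. The forecaster reasoned that bond breaking would dominate, and that the transition state should lie roughly midway.

Now for the calculation. In it, barriers are counted from the minimum at the reactant end of the path; unless something else is named they are given in electronic energy, in the gas phase, at B3LYP-D3(BJ)/def2-SVP. Throughout, bond orders are Wiberg bond orders in the IAO basis and charges are IAO charges.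

Take C9-N7 and N1-N8: 1% into the stretch of the path in which the bonds change, the electronic energy at B3LYP-D3(BJ)/def2-SVP in the gas phase stands at 9.3 kcal/mol above the minimum at the reactant end of the path; C9-N7 is 1.37 Å long (bond order 1.29), N1-N8 is 1.43 Å long (1.19).

Where does the transition state lie? The transition state comes at 59% of the stretch of the path in which the bonds change. The blind forecast that the transition state would be central does not hold: judged by how far the bond changes have come at the transition state, 69% on average (under 40% early, over 60% late), the transition state is late; the per cent of the stretch says where it lies on the way, which is another measure.

How high is the climb? The calculation arrives at a barrier in electronic energy above the minimum at the reactant end of the path at ωB97M-V/def2-TZVP//B3LYP-D3(BJ)/def2-SVP in the gas phase that comes to 51.0 kcal/mol. Beside it stands a barrier in electronic energy above the minimum at the reactant end of the path at B3LYP-D3(BJ)/def2-SVP in the gas phase that comes to 42.3 kcal/mol. The blind forecast of 39.0 kcal/mol for the barrier in electronic energy above the minimum at the reactant end of the path at B3LYP-D3(BJ)/def2-SVP in the gas phase came out 3.3 kcal/mol too low.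

Do C9-N7 and N1-N8 change together or one after the other? N1-N8 reaches half of its change at 28% of the stretch of the path in which the bonds change, and C9-N7 reaches half of its change at 54% of that stretch. The blind forecast that N1-N8 would change before C9-N7 along the path holds: along the path C9-N7 lags behind N1-N8. As to the shape of the climb, the forecast that the path would run in one stage holds: the path runs in one stage.

On the descent, turn back to C9-N7 and N1-N8: 76% into the stretch of the path in which the bonds change, the electronic energy at B3LYP-D3(BJ)/def2-SVP in the gas phase stands at 37.8 kcal/mol above the minimum at the reactant end of the path; C9-N7 is 2.08 Å long (bond order 0.23), N1-N8 is 2.35 Å long (0.16).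

The point at 76% of that stretch is not the path's end: its energy stands 16.4 kcal/mol above the minimum at the product end of the path. Overall the calculation gives a reaction energy in electronic energy between the minima at the two ends of the path at B3LYP-D3(BJ)/def2-SVP in the gas phase that comes to 21.4 kcal/mol.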